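`CO[C:1](=[CH2:6])/[CH:7]=[CH:9]/CCC/[CH:8]=[CH:3]/C(F)(F)F`

Start with what sits on the reacting carbons. C1 carries a methoxy group and is double-bonded to the methylene end C6. On its other side C1 is joined to C7, which is double-bonded to C9. C3 carries a trifluoromethyl group and is double-bonded to C8. A chain of three methylene groups links C9 to C8, so both alkene units belong to one molecule. The reaction as drawn is `CO[C:1](=[CH2:6])/[CH:7]=[CH:9]/CCC/[CH:8]=[CH:3]/C(F)(F)F>>CO[C:1]1=[CH:7][C@@H:9]2CCC[C@@H:8]2[C@@H:3](C(F)(F)F)[CH2:6]1`. Two bonds form, C6-C3 and C9-C8. C1-C7 rises to a double bond, while C6-C1, C7-C9 and C3-C8 each drop to a single bond. The product has a five-membered ring fused to a six-membered ring.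

The step drawn here, read from left to right, is an intramolecular Diels-Alder reaction.

From these structures the forecaster reasoned that the tether would hold C9 and C8 close and give C9-C8 a head start. It reasoned that C8 would be the more electrophilic end of its alkene, and it thought that the trifluoromethyl group would keep C6 away from C3. C9-C8 was therefore expected to change before C6-C3, in one stage with a single saddle and no intermediate. The forecaster judged that the transition state would sit roughly midway between reactant and product. The forecaster reasoned that the pairing of the methoxy-bearing diene with the trifluoromethyl-bearing alkene would bring the barrier down. It thought that the tether would help as well, but it expected the closing of the cis junction to add some cost. From these the forecaster guessed a figure for the barrier.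

For what comes next, the level is B3LYP-D3(BJ)/def2-SVP in the gas phase and the energies are given in electronic energy, unless something else is named; a barrier is counted from the minimum at the reactant end of the path. Bond orders are Wiberg bond orders in the IAO basis.

Where does the transition state lie? The transition state comes at 48% of the stretch of the path in which the bonds change. The blind forecast that the transition state would be central does not hold: judged by how far the bond changes have come, the transition state is early.

The bonds to look at there are C6-C3 and C9-C8: 48% into the stretch of the path in which the bonds change, the electronic energy at B3LYP-D3(BJ)/def2-SVP in the gas phase stands at 21.6 kcal/mol above the minimum at the reactant end of the path; C6-C3 is 2.20 Å long (bond order 0.39), C9-C8 is 2.26 Å long (0.34).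

How high is that saddle? The calculation gives a barrier of 21.6 kcal/mol in electronic energy above the minimum at the reactant end of the path at B3LYP-D3(BJ)/def2-SVP in the gas phase. Beside it stands a barrier of 26.6 kcal/mol in electronic energy above the minimum at the reactant end of the path at ωB97M-V/def2-TZVP//B3LYP-D3(BJ)/def2-SVP in the gas phase. As for the height, the blind forecast of 22.0 kcal/mol for the barrier in electronic energy above the minimum at the reactant end of the path at B3LYP-D3(BJ)/def2-SVP in the gas phase was 0.4 kcal/mol too high, which counts as a hit.

Do the two bonds change together or one after the other? C6-C3 reaches half of its change at 54% of the stretch of the path in which the bonds change, and C9-C8 reaches half of its change at 57% of that stretch. At the saddle, C6-C3 and C9-C8 are about equally far along at the transition state. The blind forecast that C9-C8 would change before C6-C3 along the path stays open: the calculation does not settle it. For the overall course, the forecast that the path would run in one stage holds: along the path the bonds change in one stage.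

Now C6-C3 and C9-C8 once more: 98% into the stretch of the path in which the bonds change, the electronic energy at B3LYP-D3(BJ)/def2-SVP in the gas phase stands at 15.7 kcal/mol below the minimum at the reactant end of the path; C6-C3 is 1.64 Å long (bond order 0.94), C9-C8 is 1.71 Å long (0.91).

At 98% of that stretch the path is not yet at its end: the energy there lies 17.9 kcal/mol above the minimum at the product end of the path. The step has a reaction energy of -33.6 kcal/mol in electronic energy between the minima at the two ends of the path at B3LYP-D3(BJ)/def2-SVP in the gas phase.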